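`[CH:8]#[N+:5][CH2-:2].CC(=O)N(C)[CH:7]=[CH2:1]`

I need to make C8-C1 and C2-C7 in this reaction: `[CH:8]#[N+:5][CH2-:2].CC(=O)N(C)[CH:7]=[CH2:1]>>CC(=O)N(C)[C@@H:7]1[CH2:2][N:5]=[CH:8][CH2:1]1`. No bond is drawn as breaking. C1-C7 drops to a single bond, and N5-C8 drops to a double bond.

I read the ends of each partner. In `[CH:8]#[N+:5][CH2-:2]`, C2 is the methylene end, bonded to N5, and C8 is the carbon at the other end, triple-bonded to N5. In the alkene `[CH2:1]=[CH:7]N(C)C(C)=O`, C7 carries the amide nitrogen and C1 is the methylene end. C7, C2, N5, C8 and C1 then close a ring of five atoms in `CC(=O)N(C)[C@H]1CC=NC1`.

As drawn, from left to right, this step is a 1,3-dipolar cycloaddition of a nitrile ylide to an alkene.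

Now I pin down the structures behind the energies. The saddle point and the minima on both sides were optimised at B3LYP-D3(BJ)/def2-SVP. Every other level here is a single point on those geometries. How high is the barrier at the geometry's own level? What does B3LYP-D3(BJ)/def2-TZVP give on those structures? What does ωB97M-V/def2-TZVP give? How far apart do the numbers stand?

I fix one convention now: unless something else is named, an energy here is an electronic energy at B3LYP-D3(BJ)/def2-SVP in the gas phase and a barrier is counted from the separated molecules.

I begin with the barrier. The calculation arrives at a barrier of 7.7 kcal/mol in electronic energy above the separated molecules at B3LYP-D3(BJ)/def2-SVP in the gas phase. The next single point comes in at a barrier of 9.4 kcal/mol in electronic energy above the separated molecules at B3LYP-D3(BJ)/def2-TZVP//B3LYP-D3(BJ)/def2-SVP in the gas phase. The remaining one yields a barrier of 10.9 kcal/mol in electronic energy above the separated molecules at ωB97M-V/def2-TZVP//B3LYP-D3(BJ)/def2-SVP in the gas phase.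

Now the two ends of the path. How do the separated reactants and the product stand? I take the levels in the same order. The optimised structures give a reaction energy that comes to -64.9 kcal/mol in electronic energy between the separate, relaxed molecules of the two sides at B3LYP-D3(BJ)/def2-SVP in the gas phase. The next single point brings a reaction energy that comes to -60.3 kcal/mol in electronic energy between the separate, relaxed molecules of the two sides at B3LYP-D3(BJ)/def2-TZVP//B3LYP-D3(BJ)/def2-SVP in the gas phase. The remaining one brings a reaction energy that comes to -71.5 kcal/mol in electronic energy between the separate, relaxed molecules of the two sides at ωB97M-V/def2-TZVP//B3LYP-D3(BJ)/def2-SVP in the gas phase.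

I return to the barrier and set each single point against the geometry's own level.

With B3LYP-D3(BJ)/def2-SVP as the reference, B3LYP-D3(BJ)/def2-TZVP//B3LYP-D3(BJ)/def2-SVP gives a barrier, counted from the separated molecules, that is 1.7 kcal/mol higher, in electronic energy in the gas phase.

With B3LYP-D3(BJ)/def2-SVP as the reference, ωB97M-V/def2-TZVP//B3LYP-D3(BJ)/def2-SVP gives a barrier, counted from the separated molecules, that is 3.2 kcal/mol higher, in electronic energy in the gas phase.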